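`[NH:8]([c:6]1[cH:4]cc(cc1)OC)[C:2]([C:1](N1CCN(c2ccccc2)CC1)=[O:7])=[O:3]`

Start with the rings: a benzene ring bearing a methoxy group, a piperazine ring and a phenyl ring. The benzene ring holds N8 at C6, across from the methoxy group. N8 carries H8 and bonds to the carbonyl carbon C2, which holds O3. C2 bonds to the neighbouring carbonyl carbon C1, which holds O7, and C1 bonds to a piperazine nitrogen. The nitrogen across the piperazine ring carries the phenyl ring. Here is the molecule: `[NH:8]([c:6]1[cH:4]cc(cc1)OC)[C:2]([C:1](N1CCN(c2ccccc2)CC1)=[O:7])=[O:3]`. You asked what it costs to turn the moving part, C2-N8. The motion is a turn about the carbon-nitrogen bond of an N-aryl amide. The answer comes from a single calculation. The neural network potential OrbMol v2 gave energies and structures.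

A forecaster studied the drawing and the motion alone. The forecaster read C2-N8 as an amide bond with partial double character, where turning broke the donation of the nitrogen lone pair into the C2 carbonyl. With H8 beside O3 at the start, the aryl ring lay on the same side as C1 and its bulky piperazine amide, which the forecaster took for the strained cis form of a secondary amide. The end was judged clearly lower, as it lost the clash between the ring and the neighbouring amide, gained a favourable contact between the ortho hydrogen on C4 and O3, and let the carbonyl dipoles fit better. Any weak contact from H8 to O7 seemed limited by a probable twist in the tertiary amide. The barrier from the trans side was judged substantial, as the electron-poor adjacent carbonyl strengthened nitrogen donation into C2 and the methoxy-bearing ring competed only modestly for the lone pair. With the start above the end, the climb from the start was taken to be the smaller one. At the saddle point the forecaster pictured resonance lost and the nitrogen pyramidalised, with C2-N8 stretched toward a plain bond between an acyl carbon and nitrogen.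

The potential was fitted to ωB97M-V/def2-TZVPD. Now the energies. The zero is the first minimum, with gas-phase electronic energy, unless said otherwise. The path crosses a saddle point 18.3 kcal/mol above the start in electronic energy. The barrier belongs to one starting conformer. The same crossing carries a barrier of 18.1 kcal/mol in free energy at 298 K, low modes after Grimme. The step ends 4.8 kcal/mol below its start in electronic energy. In free energy at 298 K the end lies at -4.4 kcal/mol against the start. The final form faces a barrier of 23.1 kcal/mol in electronic energy for the way back.

Now the shape. H8 and C6 trade places: H8 is on the side of O3 in the starting form, C6 in the final form. The torsion angle O3-C2-N8-H8 reads 66° at the top of the barrier, against about 0° in the starting form and about -175° in the final form. The dihedral angle O3-C2-N8-C6 runs from about 175° in the starting form to -58° at the top of the barrier and to about 0° in the final form. At the top of the barrier H8 and C6 straddle the carbonyl plane and lean toward O3. C2-N8 measures 1.44 Å at the top of the barrier, against 1.36 Å in the starting form and 1.34 Å in the final form. C2-O3 goes from 1.21 Å through 1.20 Å at the top of the barrier to 1.22 Å. The angle sum at N8 is 359° in the starting form, about 335° at the top of the barrier and 360° in the final form. Just one of the two ways over the top was calculated.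

Look beyond the axis now. The group joined through C6-N8 turns as well, and the twist about C6-N8 (zero when flat) is about 65° in the starting form, about 55° at the top of the barrier and about 5° in the final form. A turn about C2-C1 comes with the motion, and the twist about C2-C1 (zero when flat) is about 90° in the starting form, about 65° at the top of the barrier and about 5° in the final form. In the starting form the contact H8···O7 is 4.1 Å, at the top of the barrier 3.8 Å, in the final form 2.0 Å. The forecaster's guess that a twist would limit this contact did not hold for the final form.

Last, hold the forecast against the calculation. On the barrier in electronic energy the forecaster said 13.0 kcal/mol, which is 5.3 kcal/mol too low. On the end minus the start in electronic energy the forecaster said -5.5 kcal/mol, which is 0.7 kcal/mol too low. The guess for the axis at the saddle point, 1.43 Å, ended up 0.01 Å too short.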